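`C#CC(C)(O)C[CH2:9][N+:2]#[C-:4]`

The bond to be made is C9-C4 and the bond to be broken is C9-N2: `C#CC(C)(O)C[CH2:9][N+:2]#[C-:4]>>C#CC(C)(O)C[CH2:9][C:4]#[N:2]`. In this step, as in every member of its class, a carbon-carbon bond forms and a carbon-nitrogen bond breaks; the members are steps that start from one molecule, all from a public data set and recomputed here. Of a structure only the changing bonds, and which of them have an atom in common, decide on membership; 10 non-hydrogen atoms is the largest member's size. The reactant is an open-chain isocyanide, and the product is an open-chain nitrile with the same molecular formula. The two changing bonds have C9 in common. In the reactant, C9 is a methylene carbon with two hydrogens, four single bonds in all, and two non-hydrogen neighbours: N2 and another methylene carbon. That other methylene carbon is bonded to a quaternary carbon, which bears a methyl group, a hydroxyl group and an ethynyl group. N2 has C9 on one side and C4 on the other, is joined to C4 by a triple bond, and bears a formal positive charge. C4 is the terminal atom at this end of the molecule: N2 is its one neighbour, and it bears a formal negative charge. The sequence of reacting atoms in the reactant is C9, N2, C4. In the product, the new C9-C4 bond gives the sequence C9, C4, N2: C9 now bears the cyano group through C4, C4 bears C9 and N2, N2 is the terminal atom, and neither C4 nor N2 bears a formal charge. In this class one molecule passes through the saddle point; level, geometries and harmonic frequencies: B3LYP-D3(BJ)/def2-SVP; an ideal gas, 298.15 K, 1 atm; barriers count from the minimum at the reactant end of the path. The Gibbs free energy of activation is the electronic barrier plus the changes in zero-point energy and thermal enthalpy, plus the entropy term, which is minus the temperature times the change in entropy. In free energy the barrier of this step reads 41.3 kcal/mol, in electronic energy 41.5 kcal/mol: they differ by the correction, -0.2 kcal/mol. Four in five of 135 counted steps of the class show a correction from -3.1 kcal/mol to -0.2 kcal/mol, median -1.6 kcal/mol; this step's correction lies at the upper end of that range. With 1.6 kcal/mol taken off, the electronic barrier met the barrier in free energy within 1.5 kcal/mol in at least four of five counted steps; the same serves for a further step of the class. Here: 39.9 kcal/mol with the median correction, 41.3 kcal/mol by the calculation: 1.4 kcal/mol apart, inside the margin.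

How often such an estimate holds was counted on some computed cases of the class; for further cases it may hold less often.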